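Trust nothing yet but the drawing. What sits on the atoms that have to react? In the first molecule, `C[C:2]#[N+:8][CH2-:6]`, C2 carries a methyl group and is triply bonded to N8, which bears the formal positive charge. N8 also holds C6, a methylene end with the formal negative charge. The two reacting carbons of this molecule, C2 and C6, therefore stand on either side of N8. In the second molecule, `CC(C)[C:5]#[CH:7]`, a triple bond joins C5 and C7. C5 carries an isopropyl group, and C7 carries a hydrogen. The step as drawn is `C[C:2]#[N+:8][CH2-:6].CC(C)[C:5]#[CH:7]>>CC(C)[C:5]1=[CH:7][C:2](C)=[N:8][CH2:6]1`. The step drawn here, read from left to right, is a 1,3-dipolar cycloaddition of a nitrile ylide to an alkyne.

Now count what the drawing demands. Two bonds form: C2-C7 and C6-C5. Each joins a carbon of one molecule to a carbon of the other. The product, `C[C:2]1=[N:8][CH2:6][C:5](C(C)C)=[CH:7]1`, holds a five-membered ring. Going round that ring, one meets C5, C7, C2, N8 and C6, and then C5 again. C7-C5 is drawn triple in the second molecule and double in the ring. C2 and N8 are drawn triply bonded in the first molecule and doubly bonded in the ring. The methyl group stays on C2, the isopropyl group stays on C5, and the formal charges are gone from the drawing of the ring.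

Energies and distances have to come from a calculation. Here the level is B3LYP-D3(BJ)/def2-SVP in the gas phase, energies are told in electronic energy and a barrier is measured from the complex of the two partners, save where something else is named. The bond orders are of Wiberg's kind, in the IAO basis and the charges are IAO charges.

The atoms to watch are C2 and C7, and C6 and C5. What do their distances come to on the climb? 25% into the stretch of the path in which the bonds change, the electronic energy at B3LYP-D3(BJ)/def2-SVP in the gas phase stands at 10.9 kcal/mol above the complex of the two partners; C2-C7 is 2.48 Å long (bond order 0.18), C6-C5 is 2.58 Å long (0.17).

Where does the transition state lie? The transition state lies at 28% of the stretch of the path in which the bonds change.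

How far have the two forming bonds changed at that transition state? At the transition state the two forming bonds stand, on average, at 19% of their change in bond order; under 40% counts as early and over 60% as late, so it is early; the per cent of the stretch measures something else, the place on the way.

How high is the climb to that transition state? The calculation gives a barrier that comes to 11.0 kcal/mol in electronic energy above the complex of the two partners at B3LYP-D3(BJ)/def2-SVP in the gas phase. Beside it stands a barrier that comes to 12.8 kcal/mol in electronic energy above the complex of the two partners at ωB97M-V/def2-TZVP//B3LYP-D3(BJ)/def2-SVP in the gas phase. The path has a single stage.

And past the transition state, how long are C2-C7 and C6-C5? 49% into the stretch of the path in which the bonds change, the electronic energy at B3LYP-D3(BJ)/def2-SVP in the gas phase stands at 3.6 kcal/mol above the complex of the two partners; C2-C7 is 2.23 Å long (bond order 0.49), C6-C5 is 2.23 Å long (0.49).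

The point at 49% of that stretch is not the path's end: its energy stands 92.8 kcal/mol above the minimum at the product end of the path. The step as a whole comes out with a -89.2 kcal/mol reaction energy in electronic energy between the minima at the two ends of the path at B3LYP-D3(BJ)/def2-SVP in the gas phase.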